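The two reactants are `O=[N:3][CH3:6]` and `C=[C:8]=[O:5]`. In the first, a methyl group, C6, is joined to the nitrogen N3, which is doubly bonded to an oxygen that takes no direct part. In the second, the central carbon C8 carries a double bond to a methylene end on one side and a double bond to the oxygen O5 on the other. The product is `C=[C:8]([O:5][N:3]=O)[CH3:6]`. Comparing the drawings gives the bookkeeping: C6-C8 forms, O5-N3 forms, C6-N3 breaks, and C8-O5 drops to a single bond. The methyl group moves from nitrogen to carbon while oxygen takes its place on nitrogen. The reacting atoms C6, N3, O5 and C8 make up a ring of four atoms at the transition state.

From the structures alone, the forecaster reasoned that N3 is the electrophilic site of its group, and it mistook O5 for the nucleophilic end of the cumulated system, which in a ketene is the methylene carbon. It reasoned that bonding between oxygen and nitrogen should therefore develop at the start, and that C8 would become poorer in electrons as nitrogen grew richer. Only then, the forecaster thought, would the methyl group slide across to C8, with cleavage from nitrogen and bonding to carbon expected as coupled events. The path was thus expected to show two stages through a single saddle point. The forecaster judged that a methyl shift through a four-centre arrangement should be costly and that O5 would be a weak nucleophile, though it reasoned that a weak bond from methyl to nitrogen should temper the cost. The forecaster pictured the methyl group still in flight at the saddle point, so it expected the transition state to lie midway.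

Two conventions are needed for the path: bond orders are Wiberg bond orders in the IAO basis, and what follows is electronic energy at B3LYP-D3(BJ)/def2-SVP in the gas phase wherever nothing else is named, with each barrier counted from the complex of the two partners. The place to begin is the reactant end, where the four ring atoms and their three changing contacts can be inspected: at 1% of the stretch of the path in which the bonds change the electronic energy at B3LYP-D3(BJ)/def2-SVP in the gas phase is 18.9 kcal/mol above the complex of the two partners, with C6-C8 at 2.63 Å (bond order 0.02), O5-N3 at 2.31 Å (0.04), C6-N3 at 1.65 Å (0.91). The next question is how high the top of the path lies. The calculation gives a barrier in electronic energy above the complex of the two partners at B3LYP-D3(BJ)/def2-SVP in the gas phase that comes to 53.8 kcal/mol. A single-point refinement on the same geometry yields a barrier in electronic energy above the complex of the two partners at ωB97M-V/def2-TZVP//B3LYP-D3(BJ)/def2-SVP in the gas phase that comes to 61.4 kcal/mol. On the height, the blind forecast of 38.0 kcal/mol for the barrier in electronic energy above the complex of the two partners at B3LYP-D3(BJ)/def2-SVP in the gas phase was 15.8 kcal/mol too low. Where does this top lie along the bond changes? The blind forecast that the transition state would be central holds: judged by how far the bond changes have come, the transition state is central. What remains is the product end, where the methyl carbon and the nitrite linkage are to be inspected: at 100% of the stretch of the path in which the bonds change the electronic energy at B3LYP-D3(BJ)/def2-SVP in the gas phase is 2.8 kcal/mol above the complex of the two partners, with C6-C8 at 1.51 Å (bond order 1.02), O5-N3 at 1.54 Å (0.86), C6-N3 at 2.78 Å (0.01). As for the profile between these two ends, the blind forecast that the path would run in two stages does not hold: the path runs in one stage. Now the sequence of the oxygen and methyl events at nitrogen. The forecast that O5-N3 would change before C6-N3 along the path stays open: the calculation does not settle it.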